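`C[C:9]#[C:4]C.c1coc(O[BH:3]Oc2ccco2)c1`

Both alkyne carbons, C9 and C4, carry one methyl group each, so the two ends of the triple bond bear the same substituent. The boron atom B3 carries the hydrogen H3 and two oxygen atoms. Each of these oxygen atoms leads on to a furan ring, joined at the ring carbon next to the ring oxygen, and the two arms are identical as drawn. The reaction as drawn is `C[C:9]#[C:4]C.c1coc(O[BH:3]Oc2ccco2)c1>>C/[C:9](=[CH:4]\C)[B:3](Oc1ccco1)Oc1ccco1`. As drawn, from left to right, this step is a hydroboration of an alkyne by a free monomeric borane, boron and hydrogen adding to one side over four centres.

Read from the labels, the drawn product has boron on C9 and hydrogen on C4, and the methyl groups stay on those two carbons. Two bonds form, C9-B3 and C4-H3, and one breaks, B3-H3, while C9-C4 drops to a double bond. B3 keeps both of its oxygen substituents, and both furan rings come through unchanged in the drawing. The changes thus involve four atoms: C9, C4, B3 and H3.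

Unless something else is named, an energy here is an electronic energy at B3LYP-D3(BJ)/def2-SVP in the gas phase, and a barrier is counted from the complex of the two partners. By bond order is meant the Wiberg bond order in the IAO basis, by charge the IAO charge. Where does the transition state lie? The transition state comes at 39% of the stretch of the path in which the bonds change. The bonds to look at there are C9-B3, C4-H3 and B3-H3. At 39% of the stretch of the path in which the bonds change the electronic energy at B3LYP-D3(BJ)/def2-SVP in the gas phase is 24.7 kcal/mol above the complex of the two partners, with C9-B3 at 1.68 Å (bond order 0.64), C4-H3 at 1.64 Å (0.21), B3-H3 at 1.26 Å (0.66). How high is the barrier at that point? The calculation gives a barrier in electronic energy above the complex of the two partners at B3LYP-D3(BJ)/def2-SVP in the gas phase that comes to 24.7 kcal/mol. Beside it stands a barrier in electronic energy above the complex of the two partners at ωB97M-V/def2-TZVP//B3LYP-D3(BJ)/def2-SVP in the gas phase that comes to 25.5 kcal/mol.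

Which of the two new bonds has come further at the transition state? At the transition state, C9-B3 is further along than C4-H3. How far have the three bonds come on average? The three forming and breaking bonds have made 38% of their change in bond order at the transition state, on average: by that measure (under 40% early, over 60% late) it is early; where it lies on the way, in per cent of the stretch, is another measure. Do the bonds change together or one after the other? Along the path C4-H3 lags behind C9-B3. For the two new bonds, C9-B3 reaches half of its change at 32% of the stretch of the path in which the bonds change, and C4-H3 reaches half of its change at 49% of that stretch. The path runs in one stage.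

The hydrogen H3 is the atom to watch beyond the transition state. Its two bonds, C4-H3 and B3-H3, are the ones to read there, along with C9-B3. At 97% of the stretch of the path in which the bonds change the electronic energy at B3LYP-D3(BJ)/def2-SVP in the gas phase is 11.6 kcal/mol below the complex of the two partners, with C9-B3 at 1.54 Å (bond order 0.95), C4-H3 at 1.10 Å (0.89), B3-H3 at 2.00 Å (0.04). At 97% of that stretch the path is not yet at its end: the energy there lies 25.6 kcal/mol above the minimum at the product end of the path. The step has a reaction energy of -37.2 kcal/mol in electronic energy between the minima at the two ends of the path at B3LYP-D3(BJ)/def2-SVP in the gas phase.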